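Let us put the step on the board and read it from left to right: `CC1(C#N)CC[C:2](=[O+:4][O-:3])CC1>>CC1(C#N)CC[C:2]2(CC1)[O:4][O:3]2`.

The ring on the left is six-membered and all carbon. C2 is one of its atoms, and from C2 we pass two methylene groups on either side and reach a quaternary carbon that carries a methyl group and a cyano group. Outside the ring, C2 holds O4 by a double bond as drawn. O4 bears a formal positive charge and is bonded in turn to O3, which bears a formal negative charge and has O4 as its one neighbour. The two formal charges cancel, and the molecule is neutral overall.

The right-hand side has lost those formal charges. It shows a three-membered ring of one carbon and two oxygens, and that carbon is shared with the six-membered ring. One molecule goes in and one comes out, with the same atoms, and the methyl group, the cyano group and the methylene groups are drawn alike on both sides.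

Now the bonds. C2-O3 is the new bond, and it closes the three-membered ring. C2-O4 drops to a single bond. The oxygen-oxygen link is drawn single on both sides of the arrow.

The step drawn here, read from left to right, is a closure of a carbonyl oxide to a dioxirane.

We turn to the calculation. Unless something else is named, an energy here is an electronic energy at B3LYP-D3(BJ)/def2-SVP in the gas phase and a barrier is counted from the minimum at the reactant end of the path. Along the way we also follow bonds by their order: the bond orders are of Wiberg's kind, in the IAO basis and the charges are IAO charges. The path runs in one stage.

Where does the transition state lie?

1% of the stretch of the path in which the bonds change lies before the transition state. Judged by how far the bond change has come at the transition state, 6% (under 40% early, over 60% late), the transition state is early; the per cent of the stretch says where it lies on the way, which is another measure.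

How high is the barrier for this closure?

The climb comes out as a 21.5 kcal/mol barrier above the minimum at the reactant end of the path, in electronic energy at B3LYP-D3(BJ)/def2-SVP in the gas phase. Beside it stands an 18.4 kcal/mol barrier above the minimum at the reactant end of the path, in electronic energy at ωB97M-V/def2-TZVP//B3LYP-D3(BJ)/def2-SVP in the gas phase.

Let us look at the new bond, C2-O3, and the distance between those two atoms. The point at 1% of the stretch of the path in which the bonds change has an electronic energy at B3LYP-D3(BJ)/def2-SVP in the gas phase of 21.5 kcal/mol above the minimum at the reactant end of the path, with 2.02 Å for C2-O3 (bond order 0.35).

At what point of the stretch has C2-O3 reached the middle of its change?

C2-O3 has made half of its change by 40% of the stretch of the path in which the bonds change.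

We look at C2-O3 once more, toward the close of the stretch. The point at 97% of the stretch of the path in which the bonds change has an electronic energy at B3LYP-D3(BJ)/def2-SVP in the gas phase of 11.3 kcal/mol below the minimum at the reactant end of the path, with 1.47 Å for C2-O3 (bond order 0.88).

From the point at 97% of that stretch the energy has 10.2 kcal/mol yet to fall to the minimum at the product end of the path. The step as a whole comes out with a reaction energy of -21.5 kcal/mol between the minima at the two ends of the path, in electronic energy at B3LYP-D3(BJ)/def2-SVP in the gas phase.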